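The step is drawn as `FC(F)(F)[C:2](=[NH:3])[O:4][CH2:8]/[CH:1]=[CH:7]\Cl>>FC(F)(F)[C:2]([NH:3][C@@H:7](Cl)[CH:1]=[CH2:8])=[O:4]`. On the left, C2 carries the trifluoromethyl group, the imine nitrogen N3 and the oxygen O4. O4 is joined to the methylene carbon C8, C8 to the alkene carbon C1, and C1 to C7, which bears the chlorine, with C1-C7 drawn as a double bond. On the right, C7 carries the chlorine and N3, and O4 is the carbonyl oxygen on C2. As drawn, from left to right, this step is a [3,3]-sigmatropic rearrangement of an allylic imidate to an amide (the Overman type). In the same step N3-C7 forms, O4-C8 breaks, C2-O4 and C8-C1 each rise to a double bond, and N3-C2 and C1-C7 each drop to a single bond. At the transition state the reacting atoms N3, C2, O4, C8, C1 and C7 lie in a ring of six atoms, in a chair shape.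

From the structures one would expect the carbonyl of the secondary amide to be far stronger than the imine it replaces, with the nitrogen lone pair delocalized into it. The forecaster reasoned that the trifluoromethyl group would make the imidate nitrogen even less content as an imine, and that this should add to the gain. Turning a disubstituted alkene into a terminal one should cost something, and a lone-pair interaction between nitrogen and chlorine on C7 should roughly offset that cost. The forecaster thought that the trifluoromethyl group would make N3 a weaker nucleophile toward C7 and so push the barrier up. The cis chlorine on C7 was expected to take a pseudoaxial site in the chair at some further cost.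

Unless something else is named, an energy here is an electronic energy at ωB97M-V/def2-TZVP on geometries from B3LYP-D3(BJ)/def2-SVP in the gas phase and a barrier is counted from the reactant at its lowest located minimum. The calculation gives a barrier of 40.1 kcal/mol above the reactant at its lowest located minimum, in electronic energy at ωB97M-V/def2-TZVP//B3LYP-D3(BJ)/def2-SVP in the gas phase. The blind forecast of 29.0 kcal/mol for the barrier in electronic energy above the reactant at its lowest located minimum at ωB97M-V/def2-TZVP//B3LYP-D3(BJ)/def2-SVP in the gas phase turned out 11.1 kcal/mol too low.

The same saddle point can be quoted in other kinds of energy. Next comes a barrier of 38.8 kcal/mol above the reactant at its lowest located minimum, in electronic energy with zero-point energy at ωB97M-V/def2-TZVP//B3LYP-D3(BJ)/def2-SVP in the gas phase. Beyond that stands a barrier of 38.3 kcal/mol above the reactant at its lowest located minimum, in enthalpy at ωB97M-V/def2-TZVP//B3LYP-D3(BJ)/def2-SVP in the gas phase. The ladder then reaches a barrier of 40.7 kcal/mol above the reactant at its lowest located minimum, in free energy (harmonic, 1 atm) at ωB97M-V/def2-TZVP//B3LYP-D3(BJ)/def2-SVP in the gas phase. At B3LYP-D3(BJ)/def2-SVP in the gas phase, free energy (harmonic, 1 atm) in place of electronic energy moves the barrier, counted from the reactant at its lowest located minimum, by 0.6 kcal/mol: the two values count as about the same. A different treatment of the low modes brings a barrier of 40.0 kcal/mol above the reactant at its lowest located minimum, in free energy (low modes after Grimme, 1 atm) at ωB97M-V/def2-TZVP//B3LYP-D3(BJ)/def2-SVP in the gas phase.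

The standard state of a free energy for dissolved species is a reference concentration of solute, to which every species is referred in place of a reference pressure of gas. On that reference, the harmonic treatment gives a barrier of 40.7 kcal/mol above the reactant at its lowest located minimum, in free energy (harmonic, 1 M) at ωB97M-V/def2-TZVP//B3LYP-D3(BJ)/def2-SVP in the gas phase. The other treatment of the low modes gives a barrier of 40.0 kcal/mol above the reactant at its lowest located minimum, in free energy (low modes after Grimme, 1 M) at ωB97M-V/def2-TZVP//B3LYP-D3(BJ)/def2-SVP in the gas phase.

The path ends in a reaction energy that comes to -13.3 kcal/mol between the minima at the two ends of the path, in electronic energy at ωB97M-V/def2-TZVP//B3LYP-D3(BJ)/def2-SVP in the gas phase. The same path shows a reaction energy that comes to -15.8 kcal/mol between the minima at the two ends of the path, in electronic energy at B3LYP-D3(BJ)/def2-SVP in the gas phase. The calculation also holds a reaction energy that comes to -16.0 kcal/mol between the reactant and the product, each at its lowest located minimum, in electronic energy at ωB97M-V/def2-TZVP//B3LYP-D3(BJ)/def2-SVP in the gas phase. The blind forecast of -16.0 kcal/mol for the reaction energy in electronic energy between the reactant and the product, each at its lowest located minimum at ωB97M-V/def2-TZVP//B3LYP-D3(BJ)/def2-SVP in the gas phase turned out exactly right, which counts as a hit.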